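Student: When someone quotes the barrier of this cycloaddition, which number do they mean?

Tutor: Let us look at the molecules before any number. In `CS[c:5]1o[cH:2][cH:3][cH:4]1` a five-membered ring holds one oxygen, and that oxygen is bonded to both C2 and C5. C5 carries a methylthio group, while C2, C3 and C4 carry hydrogen only. In `C/[CH:8]=[CH:7]\C#N` the double bond joins C7 and C8. C7 bears the cyano group and C8 a methyl group. In the product `CS[C@@:5]12O[C@@H:2]([CH:3]=[CH:4]1)[C@H:8](C)[C@@H:7]2C#N` C5-C7 forms and C2-C8 forms, so the oxygen becomes a bridge over a new six-membered carbon ring. C4-C3 rises to a double bond, and C2-C3, C4-C5 and C7-C8 drop to single bonds. The reacting atoms make a ring of six at the transition state, and the approach is exo.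

From these structures alone, the forecaster reasoned that the sulfur group on C5 would push electrons into the ring and that the cyano group would make the alkene a readier partner. It thought the methyl group on C8 would add something to the climb. The forecaster argued that the ring gives up a special stabilisation on reacting, so the barrier should stay in the range usual for such rings. The same loss, it reasoned, should leave the reaction only mildly energy-releasing.

Now to the energies, with one convention up front: what follows is electronic energy at ωB97M-V/def2-TZVP on geometries from B3LYP-D3(BJ)/def2-SVP in the gas phase wherever nothing else is named, with each barrier counted from the separated molecules. For this saddle point the calculation finds a 21.4 kcal/mol barrier in electronic energy above the separated molecules at ωB97M-V/def2-TZVP//B3LYP-D3(BJ)/def2-SVP in the gas phase. On that height, the blind forecast of 18.0 kcal/mol for the barrier in electronic energy above the separated molecules at ωB97M-V/def2-TZVP//B3LYP-D3(BJ)/def2-SVP in the gas phase lies 3.4 kcal/mol under the calculated value. Across the whole step the result is a -10.8 kcal/mol reaction energy in electronic energy between the separate, relaxed molecules of the two sides at ωB97M-V/def2-TZVP//B3LYP-D3(BJ)/def2-SVP in the gas phase. The blind forecast of -14.0 kcal/mol for the reaction energy in electronic energy between the separate, relaxed molecules of the two sides at ωB97M-V/def2-TZVP//B3LYP-D3(BJ)/def2-SVP in the gas phase lies 3.2 kcal/mol under the calculated value.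

The starting point of the count comes next. The two partners can form a complex, and from there the same saddle point shows a 26.2 kcal/mol barrier in electronic energy above the complex of the two partners at ωB97M-V/def2-TZVP//B3LYP-D3(BJ)/def2-SVP in the gas phase.

Then the level of theory: on the geometries optimised at B3LYP-D3(BJ)/def2-SVP, the saddle point's and those of the minima on both sides, the barrier in electronic energy above the separated molecules in the gas phase comes to 15.5 kcal/mol at B3LYP-D3(BJ)/def2-SVP, 26.6 kcal/mol at B3LYP/6-31G(d), 20.9 kcal/mol at M06-2X/def2-TZVP, 23.0 kcal/mol at ωB97X-D/def2-TZVP and 21.4 kcal/mol at ωB97M-V/def2-TZVP. Against the level of the geometries, going from B3LYP-D3(BJ)/def2-SVP to B3LYP/6-31G(d)//B3LYP-D3(BJ)/def2-SVP, in electronic energy in the gas phase, raises the barrier, counted from the separated molecules, by 11.1 kcal/mol. Likewise, going from B3LYP-D3(BJ)/def2-SVP to M06-2X/def2-TZVP//B3LYP-D3(BJ)/def2-SVP, in electronic energy in the gas phase, raises the barrier, counted from the separated molecules, by 5.5 kcal/mol, and going from B3LYP-D3(BJ)/def2-SVP to ωB97X-D/def2-TZVP//B3LYP-D3(BJ)/def2-SVP, in electronic energy in the gas phase, raises the barrier, counted from the separated molecules, by 7.5 kcal/mol.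

The surroundings remain. For acetonitrile, going from the gas phase to the SMD (solvation model based on density) continuum model of acetonitrile at B3LYP-D3(BJ)/def2-SVP, in electronic energy, moves the barrier, counted from the separated molecules, by 0.4 kcal/mol, which counts as about the same. For toluene, going from the gas phase to the SMD (solvation model based on density) continuum model of toluene at B3LYP-D3(BJ)/def2-SVP, in electronic energy, moves the barrier, counted from the separated molecules, by 0.5 kcal/mol, which counts as about the same.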